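Question: how high is the barrier for the ring closure of `[H]/N=C(C)\C(O)=[NH+]/[CH2-]` to `CC1=C(O)NCN1`, how long is the new bond at the saddle point, and where on the path does that saddle point lie?

The forecaster could see the two drawn structures, the list of bonds that change, and the method to be used; it saw nothing of what the calculation gave. The labelled reaction is `[H]/[N:5]=[C:4](C)\[C:8](O)=[NH+:6]/[CH2-:9]>>C[C:4]1=[C:8](O)[NH:6][CH2:9][NH:5]1`. As drawn, the reactant carries a formal negative charge on the methylene carbon C9 and a formal positive charge on its neighbour N6. N6 is joined to C8, which bears the hydroxyl group, C8 is joined to C4, which bears the methyl group, and C4 is joined to the imine nitrogen N5. The one bond that forms is C9-N5. The product has a ring of five atoms and no formal charges.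

The forecaster reasoned that the closure would release a great deal of energy, since it thought that both charges would be quenched while a new single bond is made. It reasoned that no leaving group departs, so that no cost of bond breaking would have to be paid. The chain was thought to need only a small reorganisation to bring its two ends together. From such a driving force the forecaster expected the saddle point to come early, and it expected the new bond to be still long there. The forecaster judged that the barrier would be small yet present, because it thought the imine nitrogen a reluctant partner for the carbanion and expected the approach angle in the small ring to be awkward.

Now the calculation, beginning with geometry. The optimised saddle point, in which the reacting atoms form a ring of five, has a C9-N5 distance of 2.32 Å at the transition state, against a C9-N5 distance of 1.46 Å at the product end of the path. The blind forecast of 2.25 Å for C9-N5 at the transition state came out 0.07 Å too short, which counts as a hit.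

For the electronic side a convention is needed: the bond orders are of Wiberg's kind, in the IAO basis and the charges are IAO charges, at B3LYP-D3(BJ)/def2-SVP. At the carbon end one finds C9 with a charge of -0.34 e at the reactant end of the path and C9 with a charge of -0.23 e at the transition state. At the nitrogen end stand N5 with a charge of -0.48 e at the reactant end of the path and N5 with a charge of -0.48 e at the transition state. The new contact appears as C9-N5 with a bond order of 0.46, and C9-N5 has covered 35% of the way to its product bond order. Around the ring the same structure shows C9-N6 with a bond order of 1.28, N5-C4 with a bond order of 1.39 and C8-C4 with a bond order of 1.42. As for the course of the path, the path has a single stage. On the position of the saddle point, the blind forecast that the transition state would be early holds: the transition state is early.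

The energies come next, and for them the level is ωB97M-V/def2-TZVP//B3LYP-D3(BJ)/def2-SVP in the gas phase and the energies are given in electronic energy, unless something else is named; a barrier is counted from the minimum at the reactant end of the path. The closure comes with a -35.5 kcal/mol reaction energy in electronic energy between the minima at the two ends of the path at ωB97M-V/def2-TZVP//B3LYP-D3(BJ)/def2-SVP in the gas phase. The climb to the saddle point is a barrier in electronic energy above the minimum at the reactant end of the path at ωB97M-V/def2-TZVP//B3LYP-D3(BJ)/def2-SVP in the gas phase that comes to 14.7 kcal/mol. The blind forecast of 8.0 kcal/mol for the barrier in electronic energy above the minimum at the reactant end of the path at ωB97M-V/def2-TZVP//B3LYP-D3(BJ)/def2-SVP in the gas phase came out 6.7 kcal/mol too low.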